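`C[C:1]([CH3:6])=[CH:2][C-:4](C)[N+:3]#[C:10]c1ccoc1>>C[C:1](=[CH2:6])/[CH:2]=[C:4](C)\[N:3]=[CH:10]\c1ccoc1`

`CC(C)[C:10]#[N+:3][C-:4](C)[CH:2]=[C:1](C)[CH3:6]>>CC(C)/[CH:10]=[N:3]/[C:4](C)=[CH:2]\[C:1](C)=[CH2:6]`

The two reactions shown share their class: either one, taken from left to right as drawn, is a [1,6] shift of hydrogen from a methyl group, cis to the dipole on the far carbon of the vinyl group, to the nitrile carbon of a C-vinyl nitrile ylide, giving a 2-azatriene.

The 3-furyl member and the isopropyl member share one skeleton on the left-hand side. C10 is triple-bonded to N3, and N3 is joined to C4. C4 carries a methyl group and is joined to C2, which is double-bonded to C1. C1 carries a methyl group and a second methyl carbon, C6, and H6 is one of the hydrogens on C6. N3 is drawn with a positive charge and C4 with a negative one. On the right-hand side of each member stands an uncharged open chain. In both members the H6-C10 bond forms and the H6-C6 bond breaks. C6-C1 rises to a double bond, C2-C4 rises to a double bond, and C1-C2 drops to a single bond. The triple bond from C10 to nitrogen on the left is a double bond on the right. The one group that differs is the substituent on C10: the 3-furyl group in the 3-furyl member, and the isopropyl group in the isopropyl member. It stands directly on an atom whose bonds change, on both sides: C10 has this group and nitrogen on the left, and this group, nitrogen and the former H6 on the right.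

The reaction energies compared are electronic ones, for the gas phase; one definition serves both members: right-hand side less left-hand side, taken between the reactant and the product, each at its lowest located minimum; reactants and products keep the structures optimised at B3LYP-D3(BJ)/def2-SVP, at whichever level their energy is computed; reaction energies are ranked with their signs, the more negative being the lower, and not ranked at 1.0 kcal/mol or less apart. At B3LYP-D3(BJ)/def2-SVP the reaction energy of the 3-furyl member is -23.8 kcal/mol and that of the isopropyl member -22.6 kcal/mol; the two differ by 1.2 kcal/mol, with the 3-furyl member the lower. The 3-furyl member's reaction energy at ωB97M-V/def2-TZVP amounts to -25.9 kcal/mol, the isopropyl member's to -26.0 kcal/mol: too close to call, the difference being 0.1 kcal/mol. Subtracting the 3-furyl member's reaction energy from the isopropyl member's gives the energy of a formal exchange: the isopropyl member's reaction forwards, the 3-furyl member's backwards. As the level changes, the 3-furyl member's reaction energy shifts by -2.1 kcal/mol, the isopropyl member's by -3.4 kcal/mol: the difference goes from +1.2 kcal/mol to -0.1 kcal/mol, a change of 1.3 kcal/mol. Within the class (123 counted pairs from 113 reactions), the median shift of a reaction energy is 3.7 kcal/mol in size, the median change of a difference 0.7 kcal/mol; eight in ten differences change by 1.2 kcal/mol or less; 88 pairs can be ranked at B3LYP-D3(BJ)/def2-SVP, and at ωB97M-V/def2-TZVP the ranking is unchanged in 69, reversed in none and lost, as too close, in 19; this pair is one of the pairs counted for the class. If a pair is a new one of this class, the difference at ωB97M-V/def2-TZVP can be put equal to the one at B3LYP-D3(BJ)/def2-SVP, a rule that is off by 1.2 kcal/mol or less eight times out of ten; of the 88 ranked pairs the ranking survives in 69; a difference changes by 0.7 kcal/mol in the median, a reaction energy on its own shifts by 3.7 kcal/mol: at least twice as much; agreement between the two settings is counted; the accuracy of either level is a separate matter. This pair's own difference changes by 1.3 kcal/mol between the two settings, outside the rule's 1.2 kcal/mol; at B3LYP-D3(BJ)/def2-SVP the lower reaction energy belongs to the 3-furyl member; at ωB97M-V/def2-TZVP the call is too close.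

How often such an estimate holds was counted on some computed cases of the class; for further cases it may hold less often.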